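`CC(C)[C:8]#[N+:9][O-:6].CO[C:2]#[CH:4]`

Swap only the group on C8 of this ring closure: what changes from member to member along with the barrier? Note to self, begin with the isopropyl member as drawn: `CC(C)[C:8]#[N+:9][O-:6].CO[C:2]#[CH:4]>>CO[c:2]1[c:8](C(C)C)[n:9][o:6][cH:4]1`. Two bonds form, C8-C2 and O6-C4. The reacting atoms C8, N9, O6, C4 and C2 make a ring of five atoms at the transition state. The alkyne `[CH:4]#[C:2]OC` is common to all five members, with the methoxy group on C2 and a hydrogen on C4. C2-C4 is drawn triple in the alkyne and as a ring bond in the product, and C8-N9 is drawn the same way. N9 carries a positive formal charge and O6 a negative one in the reactant, and the drawn product has neither.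

What differs sits directly on a reacting atom, C8. Four members attach a carbon there, and one attaches silicon. Isopropyl `CC(C)[C:8]#[N+:9][O-:6]` and cyclopropyl `[O-:6][N+:9]#[C:8]C1CC1` both join C8 through a saturated carbon carrying one hydrogen. Vinyl `C=C[C:8]#[N+:9][O-:6]` joins it through a carbon of a double bond. 3-Cyanophenyl `N#Cc1cccc([C:8]#[N+:9][O-:6])c1` joins it through a carbon of a benzene ring, with the cyano group two ring bonds away from that carbon. Trimethylsilyl `C[Si](C)(C)[C:8]#[N+:9][O-:6]` is the silicon case, with three methyl groups on the silicon. In every product, the group on C8 and the methoxy group on C2 stand on neighbouring ring atoms.

Now, how high is the climb for each? Unless the sentence names something else, read every energy as electronic energy at ωB97M-V/def2-TZVP on geometries from B3LYP-D3(BJ)/def2-SVP in the gas phase and every barrier as measured from the separated molecules. Begin with one saturated group and the benzene ring: the barrier in electronic energy above the separated molecules at ωB97M-V/def2-TZVP//B3LYP-D3(BJ)/def2-SVP in the gas phase for the isopropyl member, 14.6 kcal/mol, and that for the 3-cyanophenyl member, 15.1 kcal/mol, are about the same. Next comes a barrier of 15.0 kcal/mol in electronic energy above the separated molecules at ωB97M-V/def2-TZVP//B3LYP-D3(BJ)/def2-SVP in the gas phase for the cyclopropyl member. Then there is a barrier of 16.0 kcal/mol in electronic energy above the separated molecules at ωB97M-V/def2-TZVP//B3LYP-D3(BJ)/def2-SVP in the gas phase for the vinyl member. At the top of the five, the highest barrier in electronic energy above the separated molecules at ωB97M-V/def2-TZVP//B3LYP-D3(BJ)/def2-SVP in the gas phase in the series is 19.6 kcal/mol, for the trimethylsilyl member. The calculation leaves a range of 5.0 kcal/mol between the lowest and the highest value of the barrier in electronic energy above the separated molecules at ωB97M-V/def2-TZVP//B3LYP-D3(BJ)/def2-SVP in the gas phase in the series. Beside it stands a range of 4.4 kcal/mol between the lowest and the highest value of the barrier in electronic energy above the separated molecules at B3LYP-D3(BJ)/def2-SVP in the gas phase in the series.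

So, one candidate at a time. The reaction energy goes on the list ahead of anything else: every product has the same ring, and the group on C8 is all that differs.

In rising order of the reaction energy in electronic energy between the separate, relaxed molecules of the two sides at ωB97M-V/def2-TZVP//B3LYP-D3(BJ)/def2-SVP in the gas phase: the 3-cyanophenyl member, -89.3 kcal/mol; the vinyl member, -87.7 kcal/mol, and the cyclopropyl member, -87.6 kcal/mol, and the isopropyl member, -87.4 kcal/mol, about the same; the trimethylsilyl member, -73.4 kcal/mol.

Next candidate: the distance across each new bond at the transition state. Where does C8-C2 stand in each member? In rising order of the length of C8-C2 at the transition state: the trimethylsilyl member, 2.13 Å; the isopropyl member, 2.18 Å, and the vinyl member, 2.19 Å, and the cyclopropyl member, 2.20 Å, about the same; the 3-cyanophenyl member, 2.25 Å. And O6-C4? In rising order of the length of O6-C4 at the transition state: the 3-cyanophenyl member, 2.33 Å, and the trimethylsilyl member, 2.33 Å, about the same; the cyclopropyl member, 2.39 Å, and the vinyl member, 2.39 Å, and the isopropyl member, 2.40 Å, about the same.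

Last candidate: how far have the new bonds come? Bond orders are Wiberg bond orders in the IAO basis, at B3LYP-D3(BJ)/def2-SVP. Take the isopropyl member as the reference pair: C8-C2 stands at 22% of its change in bond order at the transition state of the isopropyl member, and O6-C4 stands at 17% of its change in bond order. The silicon case gets its own pair: C8-C2 stands at 26% of its change in bond order at the transition state of the trimethylsilyl member, and O6-C4 stands at 20% of its change in bond order. The benzene ring case goes beside them: C8-C2 stands at 22% of its change in bond order at the transition state of the 3-cyanophenyl member, and O6-C4 stands at 18% of its change in bond order. Where does that put the saddle point along the path? The transition state is early in all five members.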